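`C[C:2](C)=[N+:7](C1CC1)[BH3-:8]>>C[CH:2](C)[N:7](C1CC1)[BH2:8]`

`C[C:2](C)=[N+:7](c1c(F)c(F)c(F)c(F)c1F)[BH3-:8]>>C[CH:2](C)[N:7](c1c(F)c(F)c(F)c(F)c1F)[BH2:8]`

Taken from left to right as drawn, the one reaction is a hydride shift from boron to carbon in the Lewis adduct of a borane and an imine and so is the other.

The single change between the two reactions is the group on N7. The cyclopropyl member has a three-membered carbon ring there, and the pentafluorophenyl member has a six-membered carbon ring with fluorine on each of the five carbons that are not bonded to N7. The left-hand side of each reaction is one molecule. Its C2 bears two methyl groups and is double-bonded to N7, which has a formal positive charge. N7 is also bonded to B8, which has a formal negative charge and three hydrogens, H8 among them. The right-hand side is again one molecule, with no formal charges. There, the former H8 is bonded to C2, which forms an isopropyl group on N7 with its two methyl groups, and B8 has two hydrogens. In both members, H8-C2 is the new bond, B8-H8 is lost, and C2-N7 drops to a single bond. On both sides of each reaction, the changed group is bonded directly to N7, an atom at one end of C2-N7, and thus sits on an atom whose bonds change. Its ring carbon bonded to N7 is two bonds from C2 and from B8, and three bonds from H8.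

The structures of reactants and products were optimised once, in the gas phase, and both media use them; lower means more negative or less positive, and a lower member is named only where the two differ by more than 1.0 kcal/mol; the level B3LYP-D3(BJ)/def2-SVP and electronic energy are common to the four reaction energies; one definition serves both members: right-hand side less left-hand side, taken between the reactant and the product, each at its lowest located minimum.

In the gas phase, -24.1 kcal/mol is computed as the reaction energy of the cyclopropyl member, -27.0 kcal/mol as that of the pentafluorophenyl member, so that the pentafluorophenyl member lies 2.9 kcal/mol lower.

For the reaction energy in a conductor-like polarizable continuum model of acetonitrile the calculation returns -16.7 kcal/mol for the cyclopropyl member and -19.8 kcal/mol for the pentafluorophenyl member; the two differ by 3.1 kcal/mol, with the pentafluorophenyl member the lower.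

The difference, the pentafluorophenyl member's reaction energy less the cyclopropyl member's, is itself a reaction energy: that of a formal exchange, the pentafluorophenyl member's reaction run forwards and the cyclopropyl member's run backwards.

On going from the gas phase to the conductor-like model of acetonitrile the reaction energy of the cyclopropyl member shifts by +7.4 kcal/mol, the one of the pentafluorophenyl member by +7.2 kcal/mol; the difference between the two changes by 0.2 kcal/mol, from -2.9 kcal/mol to -3.1 kcal/mol.

In this class, where 115 pairs of 80 reactions are counted, the median shift of a reaction energy is 5.5 kcal/mol in size, the median change of a difference 0.6 kcal/mol; eight in ten differences change by 1.0 kcal/mol or less; of 79 pairs with a lower member in the gas phase, that member is still the lower in the conductor-like model of acetonitrile in 69, the other one in none, and the call is too close in 10; this pair is part of that count.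

In the case of one more pair from this class, the difference in the gas phase serves as the estimate in the conductor-like model of acetonitrile, to within 1.0 kcal/mol eight times out of ten; in 69 of the 79 ranked pairs the lower member stays the same; for a single reaction energy the median shift is 5.5 kcal/mol, two times the difference's 0.6 kcal/mol or more; whether the continuum model is right in itself, these counts do not say.

The rule, applied to this pair, misses by 0.2 kcal/mol, within the 1.0 kcal/mol allowed; the ranking is the same both times: the pentafluorophenyl member lies lower in the gas phase and in the conductor-like model of acetonitrile.

How often such an estimate holds was counted on some computed cases of the class; for further cases it may hold less often.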